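Which bonds have to be made, and which have to change, in `CC(=O)[N-:6][N+:7](C)=[CH2:9].N#CC[CH:8]=[CH2:2]>>CC(=O)[N:6]1[N:7](C)[CH2:9][CH2:2][C@@H:8]1CC#N`? The step drawn here, read from left to right, is a 1,3-dipolar cycloaddition of an azomethine imine to an alkene.

Two bonds are made. C9-C2 forms between the methylene carbon of the azomethine imine and the terminal carbon of the alkene. N6-C8 forms between the acetyl-bearing nitrogen and the substituted carbon of the alkene. C9-N7 drops to a single bond, and C2-C8 drops to a single bond.

What sits at the reacting atoms of the azomethine imine, `[CH2:9]=[N+:7](C)[N-:6]C(C)=O`? N6 carries the formal negative charge and an acetyl group. N7, bonded to it, carries the formal positive charge and a methyl group, and it is doubly bonded to C9, which bears two hydrogens.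

What sits at the reacting atoms of the alkene, `[CH2:2]=[CH:8]CC#N`? C2 bears two hydrogens. C8 bears one hydrogen and a cyanomethyl group.

What stands on the right of the arrow? The product `CC(=O)[N:6]1[C@@H:8](CC#N)[CH2:2][CH2:9][N:7]1C` is a neutral five-membered ring, read round as N6, N7, C9, C2, C8. C8 is drawn as a stereocentre.

Every barrier is taken from the separated molecules; no structure was relaxed in a solvent model: each such model acts on the gas-phase geometries as they are; barriers are told in electronic energy, at B3LYP-D3(BJ)/def2-SVP. The barrier of this step is 3.2 kcal/mol in the gas phase, 4.7 kcal/mol in a conductor-like polarizable continuum model of toluene, a shift of +1.5 kcal/mol with the change of medium. Looking at all 222 counted steps of this class, the barrier shifts by a median of +1.6 kcal/mol, in eight of ten steps by +0.8 kcal/mol to +2.6 kcal/mol; this step belongs to those counted and lies within that span. Where a further step of this class comes in, the class's rule gives that step's barrier in the conductor-like model of toluene as the one in the gas phase plus 1.6 kcal/mol, in most cases within 1.0 kcal/mol, the span's greatest distance from the median; no error of a continuum model is in that margin, only the spread of the shift; more than half of the median shift is margin here (1.0 kcal/mol of 1.6 kcal/mol): the direction carries to a further step, the size much less so. Carried out on this step, the rule gives 3.2 kcal/mol plus 1.6 kcal/mol, that is 4.8 kcal/mol; computed in the conductor-like model of toluene, the barrier is 4.7 kcal/mol, and that leaves 0.1 kcal/mol, inside the margin; without the 1.6 kcal/mol of the rule the gap is 1.5 kcal/mol.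

How often such an estimate holds was counted on some computed cases of the class; for further cases it may hold less often.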